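Let us start with what the forecaster could see and what it could not. It had the drawn structures, the bonds that change, the level and the medium in front of it, and it had no number from the calculation. We write the step on the board: `c1(O)c(OC2CCCCC2)c2oc(-c3[cH:1][cH:2][c:4](cc3)N3CCNCC3)cc(c2c(O)c1)=O.[CH3:3]>>[C:4]1(=CC=C([CH:1][C@H:2]1[CH3:3])c1cc(c2c(o1)c(OC1CCCCC1)c(O)cc2O)=O)N1CCNCC1`.

What happens here is an attack of a small carbon radical on a carbon of a six-membered aromatic ring.

Let us read the drawing. The labelled ring has six carbons. C2 lies between C1 and C4, and C4 carries a piperazine ring through its nitrogen. C3 is the methyl carbon. In the product C2 holds C3 and one hydrogen, and the drawing puts the unpaired electron on C1. C2-C3 forms, while C1-C2 and C2-C4 each drop to a single bond.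

Now the forecaster's reasoning. The forecaster reasoned that this ring gives up its aromatic character in the adduct, so a barrier should stand despite the exothermic step. It judged methyl addition to plain benzene a fair yardstick. The forecaster reasoned that the lone pair on the piperazine nitrogen should stabilise the developing radical. The forecaster argued that a mildly nucleophilic methyl radical should be slightly mismatched with an electron-rich ring. Attraction between the methyl radical and so large a molecule should also ease the transition state. The forecaster concluded that the barrier should lie slightly below the one for benzene. The forecaster reasoned that an exothermic step should have an early transition state. That should leave the forming C2-C3 bond long.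

Now we turn to the calculation. Gas-phase electronic energy is meant, counted from the separated molecules.

The origin of the coordinates and energies is the neural network potential OrbMol v2.

The addition of the methyl radical to C2 carries an 8.0 kcal/mol barrier. The path began from one starting conformer.

The blind forecast of 6.5 kcal/mol for the barrier lies 1.5 kcal/mol under the calculated value.

For the step as a whole we have a reaction energy of -18.5 kcal/mol, between the isolated, relaxed molecules of both sides.

What about the bonds of the ring? The reactant has a C1-C2 separation of 1.38 Å at the start of the path and C2-C4 measuring 1.40 Å at the reactant end. The transition state shows C1-C2 at 1.41 Å at the saddle point and C2-C4 measuring 1.43 Å at the transition state. The product has a C1-C2 length of 1.50 Å at the end of the path and C2-C4 measuring 1.51 Å in the path's last minimum.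

That leaves the new bond. The product has C2-C3 at 1.54 Å at the product end. The saddle point has C2-C3 of length 2.18 Å at the transition state.

The guess of 2.29 Å for C2-C3 is 0.11 Å longer than the calculated value. The potential was fitted to ωB97M-V with def2-TZVPD. The energy of the separated reactants was raised by four tenths of a kcal/mol, to agree with DFT on similar steps.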